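The structures in `C/[N+:6]([CH2-:8])=[CH:4]/[C:7](C)=O.CCOC(=O)[C:3]#[CH:5]>>CCOC(=O)[C:3]1=[CH:5][C@@H:4]([C:7](C)=O)[N:6](C)[CH2:8]1` can be read group by group. C4 bears the acetyl group through C7, C8 is a methylene end, and both flank N6, which also carries a methyl group. On the alkyne, C3 bears the ester group and C5 is the terminal carbon. As drawn, from left to right, this step is a 1,3-dipolar cycloaddition of an azomethine ylide to an alkyne. Partner A is `[CH2-:8]/[N+:6](C)=[CH:4]\[C:7](C)=O`, which bears C4, N6, C7 and C8, and partner B is `[CH:5]#[C:3]C(=O)OCC`, which bears C3 and C5. Two bonds form, C4-C5 and C8-C3. C5-C3 is triple in the drawing and double in the product, and C4-N6 goes from double to single. The product is a five-membered ring holding one nitrogen, with the ester group on its double bond.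

What should the two ends of the ylide do? The forecaster reasoned that C8 would be the more electron-rich and more nucleophilic end. It judged that the acetyl group should drain electron density from C4. It expected C8-C3 to develop first and to be the bond further along at the transition state. C4-C5 was expected to lag as the longer contact. For the height of the climb, the forecaster reasoned that a reactive ylide and an ester-bearing alkyne should make the electronic barrier easy to pass. It argued that the acetyl group should blunt the ylide and that joining two molecules should add an entropy cost to the free energy.

How long are the two forming bonds at the saddle point? In the optimised structure, the calculation finds lengths of 2.29 Å for C4-C5 and 2.48 Å for C8-C3 at the transition state. For scale, the path ends with C4-C5 at 1.51 Å at the product end of the path and C8-C3 at 1.51 Å. The blind forecast of 2.50 Å for C4-C5 at the transition state came out 0.21 Å too long. The forecast of 2.20 Å for C8-C3 came out 0.28 Å too short.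

The next question concerns electron sharing along these contacts. By bond order is meant the Wiberg bond order in the IAO basis, at B3LYP-D3(BJ)/def2-SVP. The two new links carry a bond order of 0.28 for C4-C5 at the transition state and a bond order of 0.19 for C8-C3. Between the alkyne carbons the calculation has a bond order of 2.52 for C5-C3. On average the two forming bonds stand at 22% of their change in bond order. The saddle point is early. The blind forecast that C8-C3 would be further along than C4-C5 at the transition state has the numbers leaning against it: the lengths and bond orders put C4-C5 ahead, though not by enough on every measure for a firm call.

Energies come next. For these, here the level is PBE0-D3(BJ)/def2-TZVP//B3LYP-D3(BJ)/def2-SVP in the gas phase, energies are told in free energy (low modes after Grimme, 1 M) and a barrier is measured from the separated molecules, save where something else is named. How do the frontier orbitals of the two partners line up? The gap from the HOMO of partner B to the LUMO of partner A at B3LYP-D3(BJ)/def2-SVP, 6.5 eV, is larger than the gap from the HOMO of partner A to the LUMO of partner B at B3LYP-D3(BJ)/def2-SVP, 3.8 eV. What does it cost to bend each partner into its shape at the saddle point? The electronic distortion energy of partner B at B3LYP-D3(BJ)/def2-SVP in the gas phase, 6.9 kcal/mol, is smaller than that of partner A, 8.3 kcal/mol. Against this cost stands an electronic interaction energy of -18.5 kcal/mol between the two distorted partners at the transition state at B3LYP-D3(BJ)/def2-SVP in the gas phase.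

How high is the climb in free energy? The calculation arrives at a barrier of 10.1 kcal/mol above the separated molecules, in free energy (low modes after Grimme, 1 M) at PBE0-D3(BJ)/def2-TZVP//B3LYP-D3(BJ)/def2-SVP in the gas phase. The blind forecast of 18.0 kcal/mol for the barrier in free energy (low modes after Grimme, 1 M) above the separated molecules at PBE0-D3(BJ)/def2-TZVP//B3LYP-D3(BJ)/def2-SVP in the gas phase came out 7.9 kcal/mol too high. The step closes with a -63.0 kcal/mol reaction energy between the separate, relaxed molecules of the two sides, in free energy (low modes after Grimme, 1 M) at PBE0-D3(BJ)/def2-TZVP//B3LYP-D3(BJ)/def2-SVP in the gas phase.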